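How high is the barrier for `COC(=O)[N-:3][N+:5](C)=[CH2:2].C[C:4](CO)=[CH2:7]>>COC(=O)[N:3]1[N:5](C)[CH2:2][CH2:7][C@:4]1(C)CO`, and what does its transition state look like?

The forecaster reasoned that the methylene carbon C2 should be the more electrophilic end of the dipole and should reach the unsubstituted C7. Let us set that thought against the structures. As drawn, from left to right, this step is a 1,3-dipolar cycloaddition of an azomethine imine to an alkene. Partner A is `[CH2:2]=[N+:5](C)[N-:3]C(=O)OC`, which bears C2, N3 and N5, and partner B is `[CH2:7]=[C:4](C)CO`, which bears C4 and C7.

Read the drawing slowly. In partner A, C2 is double-bonded to the methylated N5, and N3 carries the ester group and the negative charge. In partner B, C7 is the methylene end of the double bond, and C4 carries a methyl group and a hydroxymethyl group. Two bonds form, C2-C7 and N3-C4. As drawn, C2-N5 and C7-C4 drop to single bonds.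

Now back to the forecast. The forecaster judged N3 to be the less reactive end of the dipole since the ester group should delocalize its charge. It reasoned that N3-C4 should lag well behind C2-C7 because C4 carried two substituents. It expected a clearly uneven geometry, with C2-C7 the shorter of the two distances and N3-C4 much longer. The forecaster reasoned that the double bond of partner B lacked any activating conjugation. It expected the new quaternary center at C4 to cost energy, and it thought the ester group should dampen the nucleophilic end of the dipole. The forecaster concluded that all of this should raise the barrier above the complex of the two partners. The forecaster judged that the transition state should sit roughly midway between reactants and product.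

Now the calculation. It locates a saddle point with a single imaginary frequency of 277i cm-1. Along the path the bonds change in one stage. Of the stretching of the two forming bonds in the imaginary mode, C2-C7 makes up 84%.

Begin with the distances. The optimised structure of the saddle point has a C2-C7 distance of 2.24 Å at the transition state. The forecast of 2.15 Å for C2-C7 turned out 0.09 Å too short, which counts as a hit. For the other forming bond the same structure holds an N3-C4 distance of 2.46 Å. The forecast of 2.55 Å for N3-C4 turned out 0.09 Å too long, which counts as a hit. The product end of the path then has a C2-C7 distance of 1.53 Å at the product end of the path and an N3-C4 distance of 1.50 Å.

Next, how far have the bonds come? Here the bond orders are of Wiberg's kind, in the IAO basis and the charges are IAO charges, at B3LYP-D3(BJ)/def2-SVP. The saddle point carries a bond order of 0.33 for C2-C7 at the transition state and a bond order of 0.17 for N3-C4. The two drawn double bonds show a bond order of 1.43 for C2-N5 and a bond order of 1.58 for C7-C4. C2-C7 has made 33% of its change in bond order, and N3-C4 has made 19% of its change in bond order. On average the two forming bonds stand at 26% of their change in bond order. The blind forecast that the transition state would be central does not hold: this is an early transition state.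

That leaves the energies and the orbitals that go with them. Unless something else is named, an energy here is an electronic energy at ωB97M-V/def2-TZVP on geometries from B3LYP-D3(BJ)/def2-SVP in the gas phase and a barrier is counted from the complex of the two partners. The path computed for this step runs through the exo saddle point, though the endo one is lower in energy. Look at the frontier orbitals of the two partners. The gap from the HOMO of partner A to the LUMO of partner B at B3LYP-D3(BJ)/def2-SVP, 6.2 eV, is larger than the gap from the HOMO of partner B to the LUMO of partner A at B3LYP-D3(BJ)/def2-SVP, 5.3 eV. As for the flow of charge, partner B has given up 0.04 e of charge at the transition state. Bending each partner into its saddle-point shape has a price. The electronic distortion energy of partner B at B3LYP-D3(BJ)/def2-SVP in the gas phase, 7.7 kcal/mol, is smaller than that of partner A, 13.5 kcal/mol. Against those costs stands an electronic interaction energy of -26.0 kcal/mol between the two distorted partners at the transition state at B3LYP-D3(BJ)/def2-SVP in the gas phase. The step as drawn has a reaction energy that comes to -49.8 kcal/mol in electronic energy between the minima at the two ends of the path at ωB97M-V/def2-TZVP//B3LYP-D3(BJ)/def2-SVP in the gas phase. For the climb itself, the calculation gives a 9.4 kcal/mol barrier in electronic energy above the complex of the two partners at ωB97M-V/def2-TZVP//B3LYP-D3(BJ)/def2-SVP in the gas phase. The blind forecast of 21.0 kcal/mol for the barrier in electronic energy above the complex of the two partners at ωB97M-V/def2-TZVP//B3LYP-D3(BJ)/def2-SVP in the gas phase turned out 11.6 kcal/mol too high.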